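`C[Si](C)(C)[C:6]#[N+:4][O-:3].C[C:1](F)=[CH2:9]>>C[Si](C)(C)[C:6]1=[N:4][O:3][C@:1](C)(F)[CH2:9]1`

`Fc1ccc([C:6]#[N+:4][O-:3])cc1.C[C:1](F)=[CH2:9]>>C[C@:1]1(F)[O:3][N:4]=[C:6](c2ccc(F)cc2)[CH2:9]1`

The pair shown is made of two reactions of a single class: from left to right as drawn, a 1,3-dipolar cycloaddition of a nitrile oxide to an alkene each time.

The single change between the two reactions is the group on C6: a trimethylsilyl group in the trimethylsilyl member, a 4-fluorophenyl group in the 4-fluorophenyl member. Two molecules stand on the left-hand side of each reaction. One is the nitrile oxide, a chain of C6, N4 and O3 with a triple bond between C6 and N4, a formal positive charge on N4 and a formal negative charge on O3. The other, the same in both members, is a fluoroalkene: C1 bears fluorine and a methyl group, and C9 is the methylene end of the C9-C1 double bond. One molecule stands on the right-hand side, an uncharged ring of five atoms: C6, N4, O3, C1 and C9. Two bonds are new there, C6-C9 and O3-C1. C6-N4 is a double bond on that side, and C9-C1 drops to a single bond. The formal charges on N4 and O3 are gone. The changed group sits directly on C6, an atom whose bonds change, on both sides of each reaction. Silicon is the atom bonded to C6 in the trimethylsilyl member, and a carbon of the benzene ring in the 4-fluorophenyl member. The fluorine of that ring stands at the para position, on no atom whose bonds change and next to none.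

The four reaction energies are electronic energies, computed for the gas phase; reactants and products keep the structures optimised at B3LYP-D3(BJ)/def2-SVP, at whichever level their energy is computed; lower means further towards the negative; at 1.0 kcal/mol or less apart, two reaction energies are too close to call; right-hand side less left-hand side, taken between the separate, relaxed molecules of the two sides: that is either member's reaction energy.

Taken at B3LYP/def2-SVP, the reaction energy is -29.5 kcal/mol in the trimethylsilyl member's case and -45.0 kcal/mol in the 4-fluorophenyl member's: the 4-fluorophenyl member is lower in reaction energy by 15.5 kcal/mol.

The reaction energies at B3LYP-D3(BJ)/def2-SVP are -35.8 kcal/mol (the trimethylsilyl member) and -51.0 kcal/mol (the 4-fluorophenyl member): the 4-fluorophenyl member is lower in reaction energy by 15.2 kcal/mol.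

Run the 4-fluorophenyl member's reaction forwards and the trimethylsilyl member's backwards, on paper: the energy of that exchange is the 4-fluorophenyl member's reaction energy less the trimethylsilyl member's.

Between B3LYP/def2-SVP and B3LYP-D3(BJ)/def2-SVP the shifts in reaction energy are -6.3 kcal/mol for the trimethylsilyl member, -6.0 kcal/mol for the 4-fluorophenyl member; with its sign, the difference is -15.5 kcal/mol before and -15.2 kcal/mol after the change, 0.3 kcal/mol apart.

For this class the count runs over 865 pairs, which draw on 961 reactions: this change of level shifts a reaction energy by 7.4 kcal/mol and the difference within a pair by 0.6 kcal/mol, median sizes; in eight pairs out of ten the difference changes by at most 1.3 kcal/mol; 597 pairs can be ranked at B3LYP/def2-SVP, and at B3LYP-D3(BJ)/def2-SVP the ranking is unchanged in 528, reversed in 8 and lost, as too close, in 61; that count includes this pair.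

On a further pair from this class, no correction is applied: the difference at B3LYP/def2-SVP is taken over at B3LYP-D3(BJ)/def2-SVP, and eight times out of ten that misses by 1.3 kcal/mol or less; the ranking is kept in 528 of 597 ranked pairs; the 0.6 kcal/mol of a difference compares with 7.4 kcal/mol for a reaction energy on its own: at least double; the accuracy of either level is not what these counts test.

Carried over unchanged, this pair's difference would be off by 0.3 kcal/mol, within the 1.3 kcal/mol allowed; the ranking is the same both times: the 4-fluorophenyl member lies lower at B3LYP/def2-SVP and at B3LYP-D3(BJ)/def2-SVP.

How often such an estimate holds was counted on some computed cases of the class; for further cases it may hold less often.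

On the same geometries the more reliable ωB97M-V/def2-TZVP gives reaction energies of -42.0 kcal/mol for the trimethylsilyl member and -58.1 kcal/mol for the 4-fluorophenyl member.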